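The reaction `C[C:1](=O)[N:4](C)/[C:6](C)=[N:7]/c1ccc([N+](=O)[O-])cc1>>C[C:1](=O)[N:7](c1ccc([N+](=O)[O-])cc1)/[C:6](C)=[N:4]/C` has one bond to make, C1-N7, and one bond to break, C1-N4. As drawn, from left to right, this step is a 1,3-shift of an acyl group between the two nitrogens of an amidine.

The reactant has an open-chain amidine unit built around C6. This carbon carries a methyl group and has two nitrogen neighbours: N4 through a single bond and N7 through a double bond. N4 and N7 are not bonded to each other. N4 has three carbon neighbours: C6, the carbon of a methyl group, and C1. C1 is the carbonyl carbon of an acetyl group, so it bears a methyl group and a doubly bonded oxygen, and its third bond goes to N4. N7 has two neighbours: C6 and a carbon of a benzene ring. That ring bears a nitro group para to N7. The nitro group, drawn with a positive nitrogen and a negative oxygen, is the one place in the molecule with formal charges, and it lies outside the reacting atoms. Neither N4 nor N7 bears a hydrogen. In the reactant, C1 stands three bonds away from N7, along the path through N4 and C6.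

C1 exchanges its nitrogen neighbour: C1-N7 forms and C1-N4 breaks. In the same step, N4-C6 rises to a double bond and C6-N7 drops to a single bond. The methyl group on N4, the aryl ring on N7 and the methyl group on C6 keep their bonds, and C1 keeps its methyl group and its oxygen. Reactant and product are isomers. The product is again an amidine: N7 now bears the acetyl group next to the aryl ring, and N4, doubly bonded to C6, bears a methyl group as its one other neighbour.

B3LYP-D3(BJ)/def2-SVP for energies, geometries and harmonic frequencies alike, an ideal gas at 298.15 K and 1 atm; in this class one molecule passes through the saddle point, and barriers count from the reactant at its lowest located minimum. The Gibbs free energy of activation is the electronic barrier plus the changes in zero-point energy and thermal enthalpy, plus the entropy term, which is minus the temperature times the change in entropy. This reaction's barrier: 30.3 kcal/mol in electronic energy, 29.5 kcal/mol in free energy; the correction is -0.8 kcal/mol. Four in five of 59 counted reactions of the class show a correction from -2.1 kcal/mol to -0.5 kcal/mol, median -1.3 kcal/mol; here it lies inside that range. For a further reaction of the class: its electronic barrier less 1.3 kcal/mol, margin 0.8 kcal/mol: enough in at least four of five counted reactions. Here: 29.0 kcal/mol with the median correction, 29.5 kcal/mol by the calculation: 0.5 kcal/mol apart, inside the margin.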